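How far along its path does the saddle point of this step lie, and does this step go with its class?

Let us begin with what the drawing itself tells you, taking the groups at the reacting atoms one at a time: `O=c1o[cH:7][cH:3][cH:4][c:9]1F.COc1ccc([C:6]#[CH:2])cc1>>COc1ccc([C:6]2=[CH:2][C@H:7]3OC(=O)[C@:9]2(F)[CH:4]=[CH:3]3)cc1`.

The step drawn here, read from left to right, is a Diels-Alder reaction of a 2-pyrone with an alkyne.

On the pyrone, C9 carries a fluorine atom and stands next to the ring carbonyl carbon. At the other end of the reacting stretch, C7 carries a hydrogen atom and is bonded to the ring oxygen. Between these two lie C3 and C4, each with a hydrogen atom. The pyrone is a six-membered ring: going round it you meet the carbonyl carbon, the ring oxygen, C7, C3, C4 and C9, and then you are back at the carbonyl carbon.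

On the alkyne, C6 carries a benzene ring, and that ring has a methoxy group para to the alkyne. C2 is the terminal carbon and carries a hydrogen atom. Each partner thus has two different ends.

Now read the labels across the arrow. C9-C6 forms, which joins the carbon bearing the fluorine atom to the carbon bearing the benzene ring. C7-C2 forms, which joins the carbon on the ring oxygen to the terminal alkyne carbon. Those are the two bonds that form, and no bond breaks.

Four further bonds change order. C6-C2 drops from a triple to a double bond. C3-C7 drops to a single bond, and C9-C4 drops to a single bond. C4-C3 rises to a double bond. The pyrone is drawn with its carbon-carbon double bonds at C3-C7 and C9-C4, and the product has its double bond at C4-C3.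

Follow the atoms round the product and you find a new six-membered carbon ring: C6, C2, C7, C3, C4, C9. The ring oxygen stays on C7 and the carbonyl carbon stays on C9, so the ester group spans those two carbons in the product. The fluorine atom stays on C9 and the benzene ring stays on C6, and these two carbons are now neighbours across the new bond.

At B3LYP-D3(BJ)/def2-SVP in the gas phase: electronic energies, counted from the complex of the two partners; a bond's progress is the share made of its change in Wiberg bond order between the path's two ends. The step has a barrier of 22.1 kcal/mol and a reaction energy of -29.2 kcal/mol. At the saddle point C9-C6 measures 2.65 Å (bond order 0.15) and C7-C2 measures 1.97 Å (bond order 0.48). On the mean the two forming bonds have come 32% of their way at the saddle point; the 157 steps of its class computed alike show a median of 33%, eight of ten between 31% and 35%: this step lies at the lower edge of that span, within a point of its end. Cut in two at their median reaction energy, -31.9 kcal/mol, these steps part so: the more downhill half has its saddle points at a median of 32%, the other half at 34%: in this class the bonds have come less far at the saddle points of the more downhill steps; this step is of the less downhill half. Beside two other classes computed alike, from the most downhill on, each with its median reaction energy and the median of how far the bonds have come at its saddle points: a 1,5-electrocyclisation of an N-vinyl nitrile imine, 104 steps: -39.9 kcal/mol, 26%; this step's class, 157 steps: -31.9 kcal/mol, 33%; a four-centre beta-elimination of a 2-substituted ethylsilane, 81 steps: -6.6 kcal/mol, 54%. A next step of this step's class has 2 points to allow for around the class's median: eight of ten or more of its steps keep within that; less far the more downhill that next step is. At the more reliable ωB97M-V/def2-TZVP the median reaction energy for the 1,5-electrocyclisation of an N-vinyl nitrile imine would be about -51 kcal/mol in place of -39.9 kcal/mol.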